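`COc1ccc([C:1]2=[CH:6][C:5](=O)[C@@H:8]2F)cc1`

The reactant is a four-membered ring with a ketone in it. C1 carries a methoxyphenyl group and is double-bonded to C6, which has one hydrogen. C5 is the carbonyl carbon, and C8, next to it, carries a fluorine and a hydrogen. The step in question is `COc1ccc([C:1]2=[CH:6][C:5](=O)[C@@H:8]2F)cc1>>COc1ccc(/[C:1]([CH:6]=[C:5]=O)=[CH:8]\F)cc1`.

As drawn, from left to right, this step is an electrocyclic ring opening of a cyclobutenone to a vinylketene.

The C5-C8 bond breaks, C1-C8 rises to a double bond, C6-C1 drops to a single bond and C5-C6 rises to a double bond.

The forecaster expected the aryl group on C1 to stay conjugated through the opening and to ease the barrier slightly. The forecaster mistakenly pictured the fluorine on C8 rotating inward, though the drawn product has it outward, trans to the ketene group, and it reasoned from that mistake that the fluorine lone pairs would repel the developing diene and raise the barrier. The forecaster reasoned that opening the small ring would roughly pay for making the ketene. The aryl group should pull the product down slightly, and the supposedly inward fluorine should push it up. The step should end above the reactant in energy.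

What follows is electronic energy at ωB97M-V/def2-TZVP on geometries from B3LYP-D3(BJ)/def2-SVP in the gas phase wherever nothing else is named, with each barrier counted from the reactant at its lowest located minimum.

The calculation gives this opening a barrier of 26.3 kcal/mol in electronic energy above the reactant at its lowest located minimum at ωB97M-V/def2-TZVP//B3LYP-D3(BJ)/def2-SVP in the gas phase. On the height of this climb, the blind forecast of 31.0 kcal/mol for the barrier in electronic energy above the reactant at its lowest located minimum at ωB97M-V/def2-TZVP//B3LYP-D3(BJ)/def2-SVP in the gas phase came out 4.7 kcal/mol too high.

A second starting point is open to us. Here the path offers a barrier of 26.3 kcal/mol in electronic energy above the minimum at the reactant end of the path at ωB97M-V/def2-TZVP//B3LYP-D3(BJ)/def2-SVP in the gas phase.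

Other methods on the same structures give other figures. Keeping the structures of the saddle point and of the minima on both sides as B3LYP-D3(BJ)/def2-SVP gave them, the barrier in electronic energy above the reactant at its lowest located minimum in the gas phase is 22.6 kcal/mol at B3LYP-D3(BJ)/def2-SVP, 25.3 kcal/mol at PBE0-D3(BJ)/def2-SVP, 27.5 kcal/mol at ωB97X-D/def2-SVP, 26.9 kcal/mol at ωB97X-D/def2-TZVP and 26.3 kcal/mol at ωB97M-V/def2-TZVP. Starting from the method that made the geometries, going from B3LYP-D3(BJ)/def2-SVP to PBE0-D3(BJ)/def2-SVP//B3LYP-D3(BJ)/def2-SVP, in electronic energy in the gas phase, raises the barrier, counted from the reactant at its lowest located minimum, by 2.7 kcal/mol. A second comparison has the same start: going from B3LYP-D3(BJ)/def2-SVP to ωB97X-D/def2-SVP//B3LYP-D3(BJ)/def2-SVP, in electronic energy in the gas phase, raises the barrier, counted from the reactant at its lowest located minimum, by 4.9 kcal/mol. In the third comparison, going from B3LYP-D3(BJ)/def2-SVP to ωB97X-D/def2-TZVP//B3LYP-D3(BJ)/def2-SVP, in electronic energy in the gas phase, raises the barrier, counted from the reactant at its lowest located minimum, by 4.2 kcal/mol.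

Solvent comes last. Going from the gas phase to a conductor-like polarizable continuum model of toluene at B3LYP-D3(BJ)/def2-SVP, in electronic energy, raises the barrier, counted from the reactant at its lowest located minimum, by 1.2 kcal/mol. With the other continuum treatment of that solvent, going from the gas phase to the SMD (solvation model based on density) continuum model of toluene at B3LYP-D3(BJ)/def2-SVP, in electronic energy, raises the barrier, counted from the reactant at its lowest located minimum, by 1.9 kcal/mol. A second solvent completes the set: going from the gas phase to a conductor-like polarizable continuum model of acetonitrile at B3LYP-D3(BJ)/def2-SVP, in electronic energy, raises the barrier, counted from the reactant at its lowest located minimum, by 2.1 kcal/mol. Its other treatment adds one more entry: going from the gas phase to the SMD (solvation model based on density) continuum model of acetonitrile at B3LYP-D3(BJ)/def2-SVP, in electronic energy, raises the barrier, counted from the reactant at its lowest located minimum, by 2.8 kcal/mol.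

That leaves where the step leads. The step closes with a 4.2 kcal/mol reaction energy in electronic energy between the minima at the two ends of the path at ωB97M-V/def2-TZVP//B3LYP-D3(BJ)/def2-SVP in the gas phase. The opening also carries a 2.4 kcal/mol reaction energy in electronic energy between the minima at the two ends of the path at B3LYP-D3(BJ)/def2-SVP in the gas phase. The calculation reports a 3.9 kcal/mol reaction energy in electronic energy between the separate, relaxed molecules of the two sides at ωB97M-V/def2-TZVP//B3LYP-D3(BJ)/def2-SVP in the gas phase. The blind forecast of 4.0 kcal/mol for the reaction energy in electronic energy between the separate, relaxed molecules of the two sides at ωB97M-V/def2-TZVP//B3LYP-D3(BJ)/def2-SVP in the gas phase came out 0.1 kcal/mol too high, which counts as a hit.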